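A trimethylsilyl group sits at one end of the reacting chain and a methyl group at the other in the rearrangement `C[Si](C)(C)/[CH:5]=[CH:2]/[O:7][CH2:9]/[CH:6]=[CH:1]/C>>C[Si](C)(C)[C@H:5]([C@@H:1](C)[CH:6]=[CH2:9])[CH:2]=[O:7]`. Read along the reactant, the reacting atoms form an open chain: C5, C2, O7, C9, C6, C1. C5 is the outer carbon of the vinyl unit. It carries the silyl group and one hydrogen, and a double bond joins it to C2, which carries one hydrogen and the oxygen O7. O7 links this vinyl unit to the methylene carbon C9. C9 is joined to C6, and another double bond joins C6 to C1, which carries the methyl group and one hydrogen. The reactant is thus an allyl vinyl ether, with both double bonds drawn trans and no formal charge on any atom. C5 and C1, the two ends of the chain, are unconnected in the reactant.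

The product as drawn settles what has to change. C5-C1 forms, joining the two substituted ends of the chain. O7-C9 breaks, which separates the vinyl unit from the allyl unit at the ether oxygen. C2-O7 rises to a double bond, and C2 with its hydrogen becomes the carbon of an aldehyde. C9-C6 rises to a double bond, and C9 with its two hydrogens becomes the end of a new vinyl group. C5-C2 drops to a single bond, and C6-C1 drops to a single bond. The silyl group stays on C5 and the methyl group stays on C1. C5 and C1 each bear four different groups in the product, which is drawn with a defined configuration at both. The reactant has no such centre. At the saddle point the reacting atoms form a ring of six atoms with the shape of a chair.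

Energies are electronic, at B3LYP-D3(BJ)/def2-SVP; the barrier is counted from the minimum at the reactant end of the path; each number in a solvent rests on single points at the gas-phase geometries and is set against the gas phase; 0.5 kcal/mol or less counts as about the same. For this rearrangement the calculation finds a barrier of 27.7 kcal/mol in the gas phase. In acetonitrile the conductor-like model lowers the barrier by 1.4 kcal/mol and SMD lowers it by 0.8 kcal/mol. In toluene the conductor-like model lowers the barrier by 0.7 kcal/mol and SMD lowers it by 0.2 kcal/mol: the second counts as about the same as in the gas phase. Of the two solvents in the conductor-like model, acetonitrile gives the lower barrier, by 0.7 kcal/mol. Charges are IAO charges. The labelled atoms are, as drawn, C5, C2, O7, C9, C6 and C1; at them C5-C1 forms, O7-C9 breaks, C2-O7 and C9-C6 rise to double bonds, and C5-C2 and C6-C1 drop to single bonds. The labelled atoms bear 0.17 e more charge, whatever its sign, at the transition state than at the reactant end of the path. Of every 100 steps computed alike whose labelled atoms bear over 0.10 e more charge, signs aside, at the transition state, acetonitrile in the conductor-like model lowers the barrier in 64, leaves it about the same in 21 and raises it in 15: this step is one of the 64 with the lower barrier; in SMD acetonitrile lowers this step's barrier.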